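Question: which bonds change in `C[C:1]#[C:2][CH2:9][O:4][S@:8](=O)c1ccoc1>>C[C:1](=[C:2]=[CH2:9])[S:8](=O)(c1ccoc1)=[O:4]`, in what sequence, and how high is the barrier?

The reacting atoms form a ring of five atoms: C1, C2, C9, O4 and S8. In the reactant this ring is still an open chain, with S8 joined to O4, O4 to C9, C9 to C2, and C2 to C1 through the triple bond. C1 bears a methyl group, C9 is a methylene end, and S8 bears a second oxygen and a furan ring. The step drawn here, read from left to right, is a [2,3] rearrangement of a propargyl sulfinate to an allenyl sulfone.

Comparing the two drawn structures, C1-S8 forms and C9-O4 breaks. Sulfur thus goes from three neighbours to four, and the methylene end loses its oxygen. Along the chain, C2-C9 rises to a double bond, O4-S8 rises to a double bond, and C1-C2 drops to a double bond. Two questions are open. How far apart are the atoms of the forming and breaking bonds at the saddle point, and do these two bonds change in step?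

The optimised saddle point has 1.97 Å for C1-S8 and 1.64 Å for C9-O4 at the transition state. The two ends of the path supply the reference values, C9-O4 measuring 1.43 Å at the reactant end of the path and C1-S8 measuring 1.82 Å at the product end of the path. Charges are IAO charges and bond orders are Wiberg bond orders in the IAO basis, at B3LYP-D3(BJ)/def2-SVP. By this measure, C1-S8 stands at 79% of its change in bond order at the transition state, and C9-O4 stands at 29% of its change in bond order. As for the sequence, along the path C1-S8 changes before C9-O4. On average the two forming and breaking bonds stand at 54% of their change in bond order at the transition state, and the saddle point is central. The path has a single stage. The other bonds of the ring appear at the saddle point with a bond order of 1.25 for C2-C9 at the transition state, a bond order of 0.87 for O4-S8 and a bond order of 2.06 for C1-C2.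

What happens to the charge on the two atoms of the new bond? The starting structure carries 1.26 e on S8 at the reactant end of the path and -0.03 e on C1. The saddle point carries 1.67 e on S8 at the transition state and -0.17 e on C1.

How high is the climb to this point, and where does the step end? For the energies, what follows is electronic energy with zero-point energy at ωB97M-V/def2-TZVP on geometries from B3LYP-D3(BJ)/def2-SVP in the gas phase, with each barrier counted from the minimum at the reactant end of the path, wherever nothing else is named. The calculation gives a 28.0 kcal/mol barrier in electronic energy with zero-point energy above the minimum at the reactant end of the path at ωB97M-V/def2-TZVP//B3LYP-D3(BJ)/def2-SVP in the gas phase. The step closes with a reaction energy of -12.9 kcal/mol in electronic energy with zero-point energy between the minima at the two ends of the path at ωB97M-V/def2-TZVP//B3LYP-D3(BJ)/def2-SVP in the gas phase.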